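The forecaster saw only the drawn structures, the list of bonds that change, and the method by which the answer was to be obtained; no energy, no length and no bond order of the calculation was at hand. The reactant is `[H]/N=[CH:6]\[C:4](N)=[C:3](\N)[N:5](N)N`. In it C3 and C4 share a double bond, C4 carries the imine carbon C6, and C3 carries N5, a nitrogen that itself bears two amino groups. The products are `N[C:4]#[C:3]N` and `[H]/N=[CH:6]\[N:5](N)N`. Reading one side against the other, N5-C6 forms, C4-C6 breaks and N5-C3 breaks, and the four reacting atoms close a ring of four atoms at the transition state.

The forecaster reasoned that a shift across four centres of this kind should be electronically unfavourable. It thought that the lone pair on N5 could take part and should help the nitrogen to attack the imine carbon. The forecaster argued that two single bonds would have to be given up while only one would be won. It reasoned that the amino groups should stabilise the double bond of the reactant more than the alkyne, so the climb was expected to be a costly one. From the same energy balance the forecaster concluded that the transition state should look like the products and placed it late. On the geometry, the forecaster pictured N5-C3 as clearly stretched, and it expected the new contact between N5 and C6 to be partly closed.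

The geometry of the optimised saddle point comes first, and the new bond opens the account. The optimised structure has N5-C6 at 1.57 Å at the transition state, against N5-C6 at 1.38 Å at the product end of the path. The blind forecast of 1.90 Å for N5-C6 at the transition state was 0.33 Å too long. The bond from the migrating nitrogen to its old carbon is next: it starts with N5-C3 at 1.40 Å at the reactant end of the path, and the saddle point shows N5-C3 at 2.23 Å at the transition state. For this distance, the forecast of 2.00 Å for N5-C3 was 0.23 Å too short. The third bond of the ring goes from C4-C6 at 1.45 Å at the reactant end of the path to C4-C6 at 1.60 Å at the transition state.

How high does this four-membered arrangement lie? As a convention, what follows is electronic energy at ωB97M-V/def2-TZVP on geometries from B3LYP-D3(BJ)/def2-SVP in the gas phase wherever nothing else is named, with each barrier counted from the minimum at the reactant end of the path. The calculation finds a barrier in electronic energy above the minimum at the reactant end of the path at ωB97M-V/def2-TZVP//B3LYP-D3(BJ)/def2-SVP in the gas phase that comes to 82.0 kcal/mol. The blind forecast of 48.0 kcal/mol for the barrier in electronic energy above the minimum at the reactant end of the path at ωB97M-V/def2-TZVP//B3LYP-D3(BJ)/def2-SVP in the gas phase was 34.0 kcal/mol too low. The two ends of the path are separated by a 38.3 kcal/mol reaction energy in electronic energy between the minima at the two ends of the path at ωB97M-V/def2-TZVP//B3LYP-D3(BJ)/def2-SVP in the gas phase.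

What remains is the place of the saddle point along the path, which is read from the bond orders; here the charges are IAO charges and the bond orders are of Wiberg's kind, in the IAO basis, at B3LYP-D3(BJ)/def2-SVP. Bond by bond, N5-C6 has made 69% of its change in bond order at the transition state, and N5-C3 has made 78% of its change in bond order. By contrast, C4-C6 has made 32% of its change in bond order. The carbon pair that becomes the alkyne has a C3-C4 bond order of 1.65. Over the ring, the three forming and breaking bonds have made 60% of their change in bond order on average. As to the character of the saddle point, the blind forecast that the transition state would be late does not hold: this is a central transition state.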